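I start with the drawing: `C/[CH:5]=[CH:3]\[CH:1]=[CH2:8].Fc1cccc([CH:2]=[O:7])c1>>C[C@@H:5]1[CH:3]=[CH:1][CH2:8][O:7][C@H:2]1c1cccc(F)c1`. C5 carries a methyl group. Its neighbour C3 carries only hydrogen, and so does C1. C8 is a bare methylene end. On the other molecule C2 is the aldehyde carbon, with O7 as its oxygen, and C2 carries a benzene ring with fluorine meta to it.

Now the bonds. Two bonds form: C5-C2 and C8-O7. I trace the ring in the product: C5, C3, C1, C8, O7, C2, and back to C5, so six ring atoms, one of them oxygen. C5-C3 drops to a single bond. C1-C8 drops to a single bond. C2-O7 drops to a single bond. C3-C1 rises to a double bond. In the drawn product the methyl group is on C5 and the fluorinated ring is on C2, and these are adjacent ring atoms. The step drawn here, read from left to right, is a hetero-Diels-Alder reaction of a diene with a heterodienophile.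

At the saddle point the reacting atoms form a ring of six atoms, and the transition state is endo. The saddle point and the minima on both sides were optimised at B3LYP-D3(BJ)/def2-SVP. Every other level here is a single point on those geometries. So my question is narrow. How high is this one barrier at each level, and how far apart do the levels put it? Unless something else is named, barriers are counted from the separated molecules and given in electronic energy, in the gas phase, at B3LYP-D3(BJ)/def2-SVP.

I go level by level. I begin with ωB97X-D/def2-SVP, which keeps the basis set of the geometry's level and changes the functional. What does that do to the barrier? Going from B3LYP-D3(BJ)/def2-SVP to ωB97X-D/def2-SVP//B3LYP-D3(BJ)/def2-SVP, in electronic energy in the gas phase, raises the barrier, counted from the separated molecules, by 3.2 kcal/mol. Next is ωB97X-D/6-311+G(d,p), the functional of the previous level with another basis set. What now? Going from B3LYP-D3(BJ)/def2-SVP to ωB97X-D/6-311+G(d,p)//B3LYP-D3(BJ)/def2-SVP, in electronic energy in the gas phase, raises the barrier, counted from the separated molecules, by 5.2 kcal/mol. That leaves B3LYP/6-31G(d), which has a basis set of its own. What happens there? Going from B3LYP-D3(BJ)/def2-SVP to B3LYP/6-31G(d)//B3LYP-D3(BJ)/def2-SVP, in electronic energy in the gas phase, raises the barrier, counted from the separated molecules, by 10.2 kcal/mol.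

Now the barriers themselves, in the same order, with the geometry's own level at the head. The calculation gives a barrier that comes to 24.2 kcal/mol above the separated molecules, in electronic energy at B3LYP-D3(BJ)/def2-SVP in the gas phase. Then comes the first single point, with a barrier that comes to 27.4 kcal/mol above the separated molecules, in electronic energy at ωB97X-D/def2-SVP//B3LYP-D3(BJ)/def2-SVP in the gas phase. The second computed value is a barrier that comes to 29.4 kcal/mol above the separated molecules, in electronic energy at ωB97X-D/6-311+G(d,p)//B3LYP-D3(BJ)/def2-SVP in the gas phase. For the third single point I write down a barrier that comes to 34.4 kcal/mol above the separated molecules, in electronic energy at B3LYP/6-31G(d)//B3LYP-D3(BJ)/def2-SVP in the gas phase.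

What about the two ends of the step? I want the separated reactants against the separated product, at the same levels and in the same order. In the calculation the step has a -21.7 kcal/mol reaction energy between the separate, relaxed molecules of the two sides, in electronic energy at B3LYP-D3(BJ)/def2-SVP in the gas phase. Next I write a -28.3 kcal/mol reaction energy between the separate, relaxed molecules of the two sides, in electronic energy at ωB97X-D/def2-SVP//B3LYP-D3(BJ)/def2-SVP in the gas phase. Then comes a -23.8 kcal/mol reaction energy between the separate, relaxed molecules of the two sides, in electronic energy at ωB97X-D/6-311+G(d,p)//B3LYP-D3(BJ)/def2-SVP in the gas phase. Last stands a -13.8 kcal/mol reaction energy between the separate, relaxed molecules of the two sides, in electronic energy at B3LYP/6-31G(d)//B3LYP-D3(BJ)/def2-SVP in the gas phase.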